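The bonds to be made and broken are read from the reaction as drawn: `c1ccc(O[C:6]([CH:2]=[C:1]=[O:3])=[O:7])cc1.C1C[C:9](=[O:5])C1>>c1ccc(O[C:6]2=[CH:2][C:1](=[O:3])[O:5][C:9]3(CCC3)[O:7]2)cc1`. As drawn, from left to right, this step is a [4+2] cycloaddition of an alpha-oxoketene with a carbonyl compound to a 1,3-dioxin-4-one.

Two bonds form, O7-C9 and C1-O5, and each of them joins one reactant to the other. Neither reactant loses a link between two atoms outright, and the drawing records no bond that breaks. The remaining drawn changes lie in bond multiplicity: C9-O5 drops to a single bond, O7-C6 drops to a single bond, C2-C1 drops to a single bond, and C6-C2 rises to a double bond.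

The left-hand reactant is a phenyl ester that carries a ketene unit. Its ester carbon C6 bears the phenoxy group and the carbonyl oxygen O7, and it is bonded to C2. That carbon holds one hydrogen and is doubly bonded to the ketene carbon C1, which ends in O3. The right-hand reactant is cyclobutanone, whose ring consists of four carbon atoms. Its carbonyl carbon is C9, flanked by two ring methylene groups, and its carbonyl oxygen is O5.

The product holds a new six-membered ring. Its atoms run C6, C2, C1, O5, C9, O7. C1 is now a carbonyl carbon with O3 as its oxygen and O5 as its ring neighbour. Both former carbonyl oxygens, O5 and O7, are ring oxygens attached to C9. That carbon also belongs to the four-membered ring, and the two rings share it as a spiro centre.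

Both levels are run on one set of geometries, from B3LYP-D3(BJ)/def2-SVP; electronic energies in the gas phase are used throughout; reaction energies are differences between the separate, relaxed molecules of the two sides. At B3LYP/def2-SVP this step's reaction energy is -11.4 kcal/mol; at B3LYP-D3(BJ)/def2-SVP it is -18.9 kcal/mol, a shift of -7.5 kcal/mol. Within the class, over 473 counted steps, shifts run from -7.6 kcal/mol to -4.3 kcal/mol in eight cases of ten, with a median of -6.1 kcal/mol; this step, one of those counted, lies inside that span. Given a further step of the class, take 6.1 kcal/mol off its reaction energy at B3LYP/def2-SVP to estimate the one at B3LYP-D3(BJ)/def2-SVP, allowing 1.8 kcal/mol, as far as that span reaches from the median; such a margin covers the move from one level to the other and says nothing of the error left at the second. For this step the rule yields -11.4 kcal/mol less 6.1 kcal/mol, that is -17.5 kcal/mol; at B3LYP-D3(BJ)/def2-SVP the calculation gives -18.9 kcal/mol, 1.4 kcal/mol away, inside the margin.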